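Start with what the drawings show. The diene `N#C/[CH:6]=[CH:3]/[CH:8]=[CH2:1]` carries a cyano group on C6, while its other terminus, C1, is a plain methylene end. The alkene `C/[CH:9]=[CH:5]/[N+](=O)[O-]` has the nitro group on C5 and a methyl group on C9. Both molecules are unsymmetrical, so the two ends of one can meet the two ends of the other in two ways, and each pairing comes in an endo and an exo form. That gives four paths, and each closes a cyclohexene ring.

In the two meta paths the new bonds are C1-C5 and C6-C9, as in `N#C/[CH:6]=[CH:3]/[CH:8]=[CH2:1].C/[CH:9]=[CH:5]/[N+](=O)[O-]>>C[C@H:9]1[C@H:6](C#N)[CH:3]=[CH:8][CH2:1][C@@H:5]1[N+](=O)[O-]`. The methyl-bearing carbon ends up next to the cyano-bearing one, and the nitro-bearing carbon is joined to the former methylene end. In the two ortho paths the new bonds are C1-C9 and C6-C5, which puts the cyano and nitro groups on neighbouring ring carbons, as in the endo ortho product `C[C@@H:9]1[CH2:1][CH:8]=[CH:3][C@@H:6](C#N)[C@H:5]1[N+](=O)[O-]`. In all four paths C8-C3 rises to a double bond, while C1-C8, C3-C6 and C5-C9 drop to single bonds.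

From the structures alone, a forecaster expected the four barriers to lie close to one another. The forecaster reasoned that the cyano group makes C1 the more reactive end of the diene, and that the nitro group makes C9 the more reactive end of the alkene. It reasoned that joining C1 to C9 is therefore the matched pairing, so that both ortho paths should come below both meta paths. The forecaster thought that the endo arrangement should be the lower one within each pair. Its expected sequence was endo ortho, exo ortho, endo meta, exo meta.

For the energies, barriers are counted from the separated molecules; unless something else is named they are given in electronic energy, in the gas phase, at ωB97M-V/def2-TZVP//B3LYP-D3(BJ)/def2-SVP. On the ranking of the four, the blind forecast that the barriers would rise in the order the endo ortho path, the exo ortho path, the endo meta path and the exo meta path does not hold: in rising order of the barrier in electronic energy above the separated molecules at ωB97M-V/def2-TZVP//B3LYP-D3(BJ)/def2-SVP in the gas phase: the exo meta path, 17.7 kcal/mol, and the endo meta path, 18.1 kcal/mol, about the same; the exo ortho path, 19.7 kcal/mol, and the endo ortho path, 20.1 kcal/mol, about the same.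

Now the two meta paths against each other. Across these two, the barrier in electronic energy above the separated molecules at ωB97M-V/def2-TZVP//B3LYP-D3(BJ)/def2-SVP in the gas phase of the exo meta path and that of the endo meta path lie 0.4 kcal/mol apart, which counts as about the same. In the calculation the exo meta path and the endo meta path lie too close to name a winner. Against the ortho pairing with the same exo shape, the barrier in electronic energy above the separated molecules at ωB97M-V/def2-TZVP//B3LYP-D3(BJ)/def2-SVP in the gas phase of the exo meta path lies 2.0 kcal/mol below that of the exo ortho path. The whole series spans a range of 2.4 kcal/mol between the lowest and the highest value of the barrier in electronic energy above the separated molecules at ωB97M-V/def2-TZVP//B3LYP-D3(BJ)/def2-SVP in the gas phase in the series.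

What do the saddle points look like? A word on terms: the bond orders are of Wiberg's kind, in the IAO basis and the charges are IAO charges, at B3LYP-D3(BJ)/def2-SVP. As to position, the transition state is early in all four paths. The reacting atoms form a ring of six atoms in each case, and the lengths of the two forming bonds are the thing to look at. The optimised endo meta structure has 2.21 Å for C1-C5 and 2.26 Å for C6-C9 at the transition state of the endo meta path, and C1-C5 and C6-C9 are about equally far along at the transition state of the endo meta path. In its exo partner, C1-C5 at the transition state of the exo meta path, 2.25 Å, and C6-C9, 2.23 Å, are about the same. The ortho saddle points have another shape. For the endo one, C6-C5 at the transition state of the endo ortho path, 2.42 Å, is longer than C1-C9, 2.07 Å. For the exo one, C6-C5 at the transition state of the exo ortho path, 2.42 Å, is longer than C1-C9, 2.08 Å.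

The products remain. The four cyclohexenes differ in where the three groups sit around the ring and in their relative configuration. Computed for the four products, in rising order of the reaction energy in electronic energy between the separate, relaxed molecules of the two sides at ωB97M-V/def2-TZVP//B3LYP-D3(BJ)/def2-SVP in the gas phase: the exo meta path, -45.3 kcal/mol, and the endo meta path, -45.1 kcal/mol, about the same; the exo ortho path, -43.5 kcal/mol; the endo ortho path, -41.3 kcal/mol. Does the reaction energy go along with the barrier here?

Among the four paths, in every pair that differs in both, the lower barrier in electronic energy above the separated molecules at ωB97M-V/def2-TZVP//B3LYP-D3(BJ)/def2-SVP in the gas phase goes with the lower reaction energy between the separate, relaxed molecules of the two sides.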